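`C[C:4](C)([OH:8])[NH:1][CH:7]=O`

Four atoms, C4, N1, C7 and O8, make up the ring in which the bonds change at the saddle point of this step: `C[C:4](C)([OH:8])[NH:1][CH:7]=O>>C[C:4](C)=[NH:1].O=[CH:7][OH:8]`. This step is classed by the bonds that change in it: a carbon-oxygen bond forms, a carbon-nitrogen bond breaks, a carbon-oxygen bond breaks and a carbon-nitrogen single bond becomes a double bond; the other members are steps that start from one molecule, taken from two public data sets and computed anew, that share this pattern. Membership goes by the changing bonds and by which of them share an atom, not by what else the molecule bears; the largest member has 10 non-hydrogen atoms.

I read the reactant `C[C:4](C)([OH:8])[NH:1][CH:7]=O` outward from C4, a carbon with four single bonds: two methyl groups, the hydroxyl oxygen O8 and the nitrogen N1. N1 bears one hydrogen and links C4 to C7, the formyl carbon, which bears a hydrogen and a doubly bonded oxygen. The molecule is a formamide whose nitrogen carries C4, and C4 holds O8 and N1 on the one carbon. Every atom is formally neutral. O8 is the atom that changes partner: C4-O8 breaks and C7-O8 forms, a new bond. N1-C7 breaks in the same step, and C4-N1 rises to a double bond. The one molecule becomes two. One product, `C[C:4](C)=[NH:1]`, is the imine of acetone: C4 now bears a double bond to N1 beside its two methyl groups, and N1 bears one hydrogen. The other, `O=[CH:7][OH:8]`, is formic acid: C7 now bears the hydroxyl O8 beside its hydrogen and its doubly bonded oxygen.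

Measured from the minimum at the reactant end of the path, the two barriers share one level, B3LYP-D3(BJ)/def2-SVP, which also gave geometries and harmonic frequencies; the gas counts as ideal, 1 atm, 298.15 K; in this class one molecule passes through the saddle point. A Gibbs free energy of activation adds to the electronic barrier the changes in zero-point energy, thermal enthalpy and, times minus the temperature, entropy. For this step the calculation gives 56.8 kcal/mol in electronic energy and 55.5 kcal/mol in free energy: its correction is -1.3 kcal/mol. Over 134 counted steps of the class: a median correction of -2.9 kcal/mol, -4.4 kcal/mol to -1.5 kcal/mol for four in five; this step's correction lies over that range. An estimate for a further step of the class: its electronic barrier with 2.9 kcal/mol taken off, give or take 1.5 kcal/mol; at least four counted steps in five bear that out. What the median correction gives here, 53.9 kcal/mol, misses the computed 55.5 kcal/mol by 1.6 kcal/mol: outside the margin.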